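Ethyl groups sit on two of the reacting atoms in `CC/[C:7]([C:3](=[OH+])[CH:1]=[CH2:9])=[CH:2]\CC>>CC[C:7]1=[C:3](O)[CH+:1][CH2:9][C@@H:2]1CC`. As drawn, from left to right, this step is a Nazarov cyclisation.

What is the starting molecule? It is a cation, a ketone protonated at oxygen, and the formal positive charge is drawn on that oxygen. C3 carries this oxygen and two alkenyl arms. One arm is a plain vinyl group: C1 bears one hydrogen, and C9 is an unsubstituted methylene end. The other arm is substituted at both of its alkene carbons: C7, bonded to C3, bears an ethyl group, and C2 bears an ethyl group and one hydrogen.

Which atoms meet? C9 and C2 are the outer ends of the two arms, and the new bond joins them. C9-C2 forms, and a ring closes. The product holds a ring of five carbon atoms. Going round it, the atoms run C7, C3, C1, C9, C2 and back to C7.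

What becomes of the two alkene units? C9-C1 drops to a single bond. C7-C2 drops to a single bond as well. The carbon-oxygen double bond of the reactant is gone too: the oxygen on C3 is a neutral hydroxyl group in the product, and C3 stands in a ring double bond with the neighbouring carbon that bears the ethyl group.

Where is the charge drawn in the product? The formal positive charge stands on C1, which still bears its one hydrogen and lies in the ring between C3 and C9. The product is thus a cation as well, with the same overall charge as the reactant.

Which groups does each reacting atom keep? C9 bears two hydrogens on both sides of the arrow. C2 keeps its ethyl group and its hydrogen, and it is drawn as a stereocentre in the product. C7 keeps its ethyl group, so the two ethyl groups end up on adjacent ring atoms.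

How far a bond has come means the share that it has made of its change in Wiberg bond order between the path's two ends; energies are electronic, at B3LYP-D3(BJ)/def2-SVP, in the gas phase, counted from the minimum at the reactant end of the path. 13.9 kcal/mol up to the saddle point, -8.5 kcal/mol from end to end of the path. The saddle point has C9-C2 at 2.13 Å (bond order 0.42).

The 134 steps of its class, computed alike, have a median of 40% for how far the forming bond has come at the saddle point, and eight of ten lie between 33% and 50%; here it is 40%: this step lies inside that span. Up to a reaction energy of -5.8 kcal/mol, their median, these steps make up the half with the lower reaction energies, with saddle points at a median of 36%; the other half at 46%: in this class the bonds have come less far at the saddle points of the steps with the lower reaction energies; this step is of the half with the lower reaction energies. The 154 classes computed alike, cut in three by their median reaction energies: in the most downhill third (-108.0 kcal/mol to -35.0 kcal/mol) the classes' saddle points lie at a median of 26%, in the middle third at 39%, in the third at the uphill end (-10.0 kcal/mol to +38.3 kcal/mol) at 51%; this step's class, at -5.8 kcal/mol, is of the last third; for related steps textbooks know this direction, the more downhill the earlier the saddle point, as the Hammond postulate. Within 10 points of the median of this step's class: there lie eight of ten or more of its steps, and so much a next step of the class has to allow for; less far the lower that next step's reaction energy.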